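`C[CH:8]1OC(=O)[C:9]1=O.O=[C:1]=[O:3]`

Look with me at four atoms: C8, C9, O3 and C1. At the saddle point these reacting atoms form a ring of four, and every bond that changes in this step lies in it. Where do the atoms come from? C8 and C9 are neighbours in the four-membered lactone `C[CH:8]1OC(=O)[C:9]1=O`. C8 carries the methyl group and the ring oxygen, and C9 is the ketone carbon. C1 and O3 belong to carbon dioxide, `O=[C:1]=[O:3]`.

What has to happen? The C8-C9 bond breaks. C8-C1 forms, and C9-O3 forms. C1-O3, drawn double in carbon dioxide, drops to a single bond. You see that the carbon-oxygen unit is inserted between two ring carbons, and the product `C[CH:8]1OC(=O)[C:9](=O)[O:3][C:1]1=O` has a six-membered ring as drawn.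

Now you need an energy, and an energy needs a convention, which I give you once: energies are given in electronic energy at B3LYP-D3(BJ)/def2-SVP in the gas phase, unless something else is named, and a barrier is counted from the separated molecules. How high is the saddle point at the level where the geometries were optimised? The calculation finds a barrier of 57.7 kcal/mol in electronic energy above the separated molecules at B3LYP-D3(BJ)/def2-SVP in the gas phase.

What remains open? How does this number look once the dispersion term is taken away, and how does it look at another level named below, with the geometries kept as they are?

Take the dispersion term to begin with. A single point on the same structures yields a barrier of 62.9 kcal/mol in electronic energy above the separated molecules at B3LYP/def2-SVP//B3LYP-D3(BJ)/def2-SVP in the gas phase. Set beside the geometry's own level, at B3LYP-D3(BJ)/def2-SVP, in electronic energy, the D3(BJ) dispersion term lowers the barrier, counted from the separated molecules, by 5.2 kcal/mol.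

Which level is still to come? For it, the computed value is a barrier of 63.5 kcal/mol in electronic energy above the separated molecules at ωB97M-V/def2-TZVP//B3LYP-D3(BJ)/def2-SVP in the gas phase. And the shift? Here going from B3LYP-D3(BJ)/def2-SVP to ωB97M-V/def2-TZVP//B3LYP-D3(BJ)/def2-SVP, in electronic energy in the gas phase, raises the barrier, counted from the separated molecules, by 5.8 kcal/mol.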